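Both reactions start from a five-membered ring of two nitrogens, two carbons and one oxygen. The (trimethylsilyl)methyl member is drawn as `C[Si](C)(C)C[n:6]1[n:9][c:4](C)[o:1][c:2]1=O>>C[Si](C)(C)C[N-:6][N+:9]#[C:4]C.O=[C:2]=[O:1]`, and the 3-pyridyl member starts from `C[c:4]1[n:9][n:6](-c2cccnc2)[c:2](=O)[o:1]1`. In both, C4 carries a methyl group, C2 carries a carbonyl oxygen, and N6 carries the group that varies. C4-O1 and N6-C2 break, and C2 leaves with O1 as carbon dioxide. The remaining chain of C4, N9 and N6 is drawn with a formal positive charge on N9 and a formal negative charge on N6. The change sits directly on a reacting atom, N6, one end of the breaking bond N6-C2. One member has a saturated arm joined through a methylene carbon, and the other has a pyridine ring joined through a ring carbon.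

The forecaster reasoned that N6 would have to hold a full negative charge in the product. It argued that whatever stabilizes that product should lower the barrier. The forecaster thought that the 3-pyridyl ring could take the charge into its pi system. The saturated arm would offer weaker help through its carbon-silicon framework and would push electron density toward N6. The forecaster concluded that the 3-pyridyl member would have the lower barrier, and it judged how wide the gap would be.

Energies are given in electronic energy at ωB97M-V/def2-TZVP//B3LYP-D3(BJ)/def2-SVP in the gas phase, unless something else is named, and a barrier is counted from the reactant at its lowest located minimum. For the direction of the effect, the blind forecast that the 3-pyridyl member would have the lower barrier holds: the barrier in electronic energy above the reactant at its lowest located minimum at ωB97M-V/def2-TZVP//B3LYP-D3(BJ)/def2-SVP in the gas phase for the 3-pyridyl member, 58.9 kcal/mol, is lower than that for the (trimethylsilyl)methyl member, 60.7 kcal/mol. The blind forecast of 5.0 kcal/mol for the gap by which the 3-pyridyl member would lie below the other, both barriers taken in electronic energy above the reactant at its lowest located minimum at ωB97M-V/def2-TZVP//B3LYP-D3(BJ)/def2-SVP in the gas phase, came out 3.2 kcal/mol too large. In the calculation, the barrier in electronic energy above the reactant at its lowest located minimum at ωB97M-V/def2-TZVP//B3LYP-D3(BJ)/def2-SVP in the gas phase of the 3-pyridyl member lies 1.8 kcal/mol below that of the (trimethylsilyl)methyl member. For comparison, the barrier in electronic energy above the reactant at its lowest located minimum at B3LYP-D3(BJ)/def2-SVP in the gas phase for the (trimethylsilyl)methyl member, 55.0 kcal/mol, is higher than that for the 3-pyridyl member, 53.1 kcal/mol.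

The two saddle points can now be set side by side. Bond orders are Wiberg bond orders in the IAO basis and charges are IAO charges, at B3LYP-D3(BJ)/def2-SVP. The group stands on N6. The bond to ask about next is N6-C2. N6-C2 at the transition state of the (trimethylsilyl)methyl member, 1.66 Å, is shorter than that bond at the transition state of the 3-pyridyl member, 1.76 Å. At the other breaking bond, C4-O1 at the transition state of the (trimethylsilyl)methyl member, 2.48 Å, is longer than that bond at the transition state of the 3-pyridyl member, 2.30 Å. Within the members, C4-O1 is further along than N6-C2 at the transition state of the (trimethylsilyl)methyl member, and at the transition state of the 3-pyridyl member, C4-O1 is further along than N6-C2. On the position of the saddle point along the path, the transition state is late in both members. Where the step ends, the reaction energy in electronic energy between the separate, relaxed molecules of the two sides at ωB97M-V/def2-TZVP//B3LYP-D3(BJ)/def2-SVP in the gas phase for the 3-pyridyl member, 48.4 kcal/mol, is lower than that for the (trimethylsilyl)methyl member, 54.5 kcal/mol.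

Now the charges on the reacting atoms. The two members are about the same in the charge on N6 and the charge on C2, all at the transition state. The two ends of C4-O1 remain. The charge on O1 at the transition state of the (trimethylsilyl)methyl member, -0.53 e, is more negative than that at the transition state of the 3-pyridyl member, -0.49 e, and the charge on C4 at the transition state of the 3-pyridyl member, 0.25 e, is more positive than that at the transition state of the (trimethylsilyl)methyl member, 0.20 e. Does the charge on C4 at the transition state go along with the barrier?

In this pair the lower barrier in electronic energy above the reactant at its lowest located minimum at ωB97M-V/def2-TZVP//B3LYP-D3(BJ)/def2-SVP in the gas phase goes with the more positive charge on C4 at the transition state.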